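Question: for the exo ring closure of `Br/[CH:6]=[CH:3]/[CH:8]=[CH2:4]` with `CC(C)[CH:7]=[O:1]` to give `CC(C)[C@@H:7]1[C@@H:6](Br)[CH:3]=[CH:8][CH2:4][O:1]1`, what does "the barrier" mean, and which numbers may carry that name?

Answer. Two bonds form: C6-C7 closes between the bromine-bearing carbon of the diene and the carbon of the aldehyde group, and C4-O1 closes between the methylene end and the oxygen. Within the diene, C6-C3 drops to a single bond and C8-C4 drops to a single bond, while C3-C8 rises to a double bond. In the aldehyde, C7-O1 drops to a single bond. At the transition state the reacting atoms make up a ring of six atoms, and its shape is exo. All of this belongs to one saddle point. What remains open is a matter of bookkeeping. From which starting point is its height counted? How does that height depend on the level of theory applied to the same geometries?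

A convention comes before any energy: barriers are counted from the separated molecules; unless something else is named they are given in electronic energy, in the gas phase, at ωB97M-V/def2-TZVP//B3LYP-D3(BJ)/def2-SVP. Under this convention the calculation finds a barrier in electronic energy above the separated molecules at ωB97M-V/def2-TZVP//B3LYP-D3(BJ)/def2-SVP in the gas phase that comes to 27.5 kcal/mol.

Now the starting point of the count. Which other zero is there for two molecules that have to meet? For the same saddle point the computed energies give a barrier in electronic energy above the complex of the two partners at ωB97M-V/def2-TZVP//B3LYP-D3(BJ)/def2-SVP in the gas phase that comes to 30.2 kcal/mol. How far apart do the two zeros lie at the level of the geometry itself? Here counted from the complex of the two partners the barrier in electronic energy at B3LYP-D3(BJ)/def2-SVP in the gas phase is 4.5 kcal/mol higher than counted from the separated molecules. One caution: in a basis of this size each partner borrows the other's basis functions once the two are close, which lowers the complex and the transition state by a few kcal/mol against the separated molecules (basis-set superposition).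

Now the level of theory, with the geometries kept as they are. Set side by side, the barrier in electronic energy above the separated molecules in the gas phase, always with the saddle point and the minima on both sides as optimised at B3LYP-D3(BJ)/def2-SVP, comes to 22.0 kcal/mol at B3LYP-D3(BJ)/def2-SVP, 30.9 kcal/mol at B3LYP/6-31G(d), 26.0 kcal/mol at ωB97X-D/def2-SVP, 29.3 kcal/mol at ωB97X-D/def2-TZVP and 27.5 kcal/mol at ωB97M-V/def2-TZVP. Each of these can also be stated as a shift against the geometry's own level. For the first of them, in electronic energy in the gas phase, the change from B3LYP-D3(BJ)/def2-SVP to B3LYP/6-31G(d)//B3LYP-D3(BJ)/def2-SVP raises the barrier, counted from the separated molecules, by 8.8 kcal/mol. With another functional, in electronic energy in the gas phase, the change from B3LYP-D3(BJ)/def2-SVP to ωB97X-D/def2-SVP//B3LYP-D3(BJ)/def2-SVP raises the barrier, counted from the separated molecules, by 4.0 kcal/mol. Finally, in electronic energy in the gas phase, the change from B3LYP-D3(BJ)/def2-SVP to ωB97X-D/def2-TZVP//B3LYP-D3(BJ)/def2-SVP raises the barrier, counted from the separated molecules, by 7.3 kcal/mol.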